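`O[CH:5](C1CN1)[OH:6]`

Which bonds have to be made and broken here: H6-H5, C5-H5 and O6-H6? You read them off the reaction as drawn, `O[CH:5](C1CN1)[OH:6]>>O[C:5](C1CN1)=[O:6].[H][H]`. In this step, as in every member of its class, a hydrogen-hydrogen bond forms, a carbon-hydrogen bond breaks, a hydrogen-oxygen bond breaks and a carbon-oxygen single bond becomes a double bond; the members are steps that start from one molecule, all from two public data sets and recomputed here. The class takes in which changing bonds share an atom and leaves out all else in a structure; in size the members go up to 9 non-hydrogen atoms. What are you looking at? The reactant, `O[CH:5]([OH:6])C1CN1`, is an aziridine, a three-membered ring of two carbons and one nitrogen, and one ring carbon carries the carbon C5. What sits on C5? Four things: the ring carbon, the hydrogen H5, the oxygen O6 with its hydrogen H6, and a second hydroxyl group. You find H5 and H6 on the two ends of the C5-O6 link, one on carbon, one on oxygen. What happens to them? C5-H5 breaks, O6-H6 breaks, and H5 and H6 join in the new bond H6-H5, which gives a molecule of dihydrogen, `[H][H]`. At the saddle point the reacting atoms C5, O6, H6 and H5 form a ring of four atoms. And what is new in the other product, `[O:6]=[C:5](O)C1CN1`? C5-O6 rises to a double bond, and C5 now bears the double-bonded oxygen O6, the hydroxyl group and the ring carbon: you have a carboxylic acid on the aziridine ring. On geometries from B3LYP-D3(BJ)/def2-SVP throughout: electronic energies in the gas phase, with barriers from the minimum at the reactant end of the path. -0.5 kcal/mol: by so much this step's barrier moves from B3LYP/def2-SVP, 75.2 kcal/mol, to B3LYP-D3(BJ)/def2-SVP, 74.7 kcal/mol. Eight of ten of the 106 steps of its class computed alike show a move between -1.0 kcal/mol and -0.3 kcal/mol, with a median of -0.5 kcal/mol: this step lies inside that span. A small median move, -0.5 kcal/mol: the allowance is what to mind; what carries over to a next step computed alike is the barrier at B3LYP/def2-SVP plus the class's median, with an allowance of 0.5 kcal/mol, as an estimate of the barrier at B3LYP-D3(BJ)/def2-SVP: the sum lay that near in eight of ten or more of the steps counted. With nothing added this step's barriers at B3LYP/def2-SVP and at B3LYP-D3(BJ)/def2-SVP lie 0.5 kcal/mol apart; adding the median gives 74.7 kcal/mol and leaves 0.0 kcal/mol: within the allowance. This step is one of the 106 steps counted.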